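What must be made, and what must be broken? In `Cl[c:3]1c[c:9]([O:12][CH2:11][CH:1]=[CH2:7])[cH:5][cH:8][cH:10]1` a new bond C5-C7 forms and O12-C11 breaks, giving `Cl[C:3]1=C[C:9](=[O:12])[C@H:5]([CH2:7][CH:1]=[CH2:11])[CH:8]=[CH:10]1`. The six reacting atoms O12, C9, C5, C7, C1 and C11 make up a ring at the saddle point, in a chair shape. The chlorine sits on C3, across the ring from C5.

What would one expect from the structures alone? The forecaster reasoned that the ring carbon has to give up its aromatic character before the new carbon-carbon bond can develop, and that the carbon-oxygen cleavage should therefore run ahead of it. It expected a stretched ether bond and a still longer forming bond. For the barrier it started from a typical activation enthalpy for this type of rearrangement and added a penalty for locking the allyl chain into the cyclic array.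

How long are the two bonds in fact? The geometry at B3LYP-D3(BJ)/def2-SVP shows C5-C7 at 2.21 Å and O12-C11 at 2.12 Å at the transition state. On the forming bond, the forecast of 2.25 Å for C5-C7 came out 0.04 Å too long, which counts as a hit. On the breaking bond, the forecast of 1.95 Å for O12-C11 came out 0.17 Å too short.

Lengths of unlike bonds say little about progress, so what do the bond orders say? C5-C7 has come 39% of the way from its reactant to its product Wiberg bond order, while O12-C11 has come 69% of the way from its reactant to its product Wiberg bond order. As for the sequence, along the path C5-C7 lags behind O12-C11. On which bond is further along: the blind forecast that O12-C11 would be further along than C5-C7 at the transition state holds: at the transition state C5-C7 is less advanced than O12-C11.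

Only now the price. Single points at ωB97M-V/def2-SVP in the gas phase give a barrier of 42.2 kcal/mol in free energy (harmonic, 1 atm) above the reactant at its lowest located minimum at ωB97M-V/def2-SVP//B3LYP-D3(BJ)/def2-SVP in the gas phase. On that height, the blind forecast of 35.0 kcal/mol for the barrier in free energy (harmonic, 1 atm) above the reactant at its lowest located minimum at ωB97M-V/def2-SVP//B3LYP-D3(BJ)/def2-SVP in the gas phase came out 7.2 kcal/mol too low.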